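`CN(C)C(=O)[C:4]1=[C:9](Cl)[CH2:1][O:5][C:2](=O)[CH2:6]1`

C6-C2 and C1-O5 are the two bonds that have to be broken in `CN(C)C(=O)[C:4]1=[C:9](Cl)[CH2:1][O:5][C:2](=O)[CH2:6]1>>CN(C)C(=O)[C:4]([C:9](Cl)=[CH2:1])=[CH2:6].O=[C:2]=[O:5]`; C6-C4, C9-C1 and O5-C2 have to become double bonds, and C4-C9 has to become a single bond. The step drawn here, read from left to right, is a retro-hetero-Diels-Alder loss of carbon dioxide from a 3,6-dihydro-2-pyranone to a diene. The reactant `CN(C)C(=O)[C:4]1=[C:9](Cl)[CH2:1][O:5][C:2](=O)[CH2:6]1` is a six-membered ring of five carbon atoms and one oxygen atom, and read around the ring its atoms run C4, C9, C1, O5, C2, C6 and back to C4. The only carbon-carbon double bond of the ring is C4-C9, and both of its carbon atoms are substituted: C4 bears the dimethylamide group, attached through the amide carbonyl carbon, and C9 bears a chlorine atom. C1 is a methylene group that links C9 to the ring oxygen O5. C2 is the carbonyl carbon of the ring ester, bonded to O5, to C6 and to its own carbonyl oxygen outside the ring. C6 is a second methylene group, and it links C2 to C4. The two bonds that break therefore both start from a methylene carbon, and they cut the ring at two places, which releases C2, O5 and the carbonyl oxygen as one molecule. No bond to hydrogen changes, and C1 and C6 each carry two hydrogen atoms on both sides of the reaction. The chlorine atom and the dimethylamide group stay where they are drawn, on C9 and C4. The open-chain product `[CH2:1]=[C:9](Cl)[C:4](=[CH2:6])C(=O)N(C)C` is new in its two double bonds, C9-C1 and C6-C4, which are joined through the single bond C4-C9 and end in the methylene carbons C1 and C6. The second product, `O=[C:2]=[O:5]`, is carbon dioxide, in which C2 bears O5 and the other oxygen atom, each by a double bond. Geometries from B3LYP-D3(BJ)/def2-SVP; on them electronic energies in the gas phase, barriers from the reactant at its lowest located minimum. -2.6 kcal/mol: by so much this step's barrier moves from B3LYP-D3(BJ)/def2-SVP, 44.3 kcal/mol, to B3LYP-D3(BJ)/def2-TZVP, 41.7 kcal/mol. Among the 476 steps of its class computed alike the median move is -2.9 kcal/mol; between -3.5 kcal/mol and -2.3 kcal/mol lie eight of ten: this step lies inside that span. For a next step of this class computed alike: add the class's median to the barrier at B3LYP-D3(BJ)/def2-SVP and allow for 0.6 kcal/mol: so near the sum came to the barrier at B3LYP-D3(BJ)/def2-TZVP in eight of ten or more of these steps. Tried on this step: 41.4 kcal/mol expected, 41.7 kcal/mol found at B3LYP-D3(BJ)/def2-TZVP: off by 0.3 kcal/mol, inside the allowance.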